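`CC(=O)[C:1]#[N+:7][N-:5]C.N#C[C:6](C#N)=[CH2:4]`

Five atoms form the ring in which the bonds change at the saddle point: C1, N7, N5, C6 and C4. The step as drawn is `CC(=O)[C:1]#[N+:7][N-:5]C.N#C[C:6](C#N)=[CH2:4]>>CC(=O)[C:1]1=[N:7][N:5](C)[C:6](C#N)(C#N)[CH2:4]1`. As drawn, from left to right, this step is a 1,3-dipolar cycloaddition of a nitrile imine to an alkene.

Take the nitrile imine, `CC(=O)[C:1]#[N+:7][N-:5]C`, atom by atom. Its three reacting atoms form an open chain: C1, N7 and N5. C1 is joined to N7 by a triple bond. N7 carries the formal positive charge. N5, joined to N7 by a single bond, carries the formal negative charge. The groups stand at the two ends of this chain. C1 bears an acetyl group, whose carbonyl carbon is bonded directly to C1, and N5 bears a methyl group. N7 has no substituent of its own: its two neighbours are C1 and N5.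

The alkene, `N#C[C:6](C#N)=[CH2:4]`, brings the other two reacting atoms, C4 and C6, joined by a double bond. C4 is a methylene end, with two hydrogens and no other group. C6 bears two cyano groups. All the substituents of the alkene therefore stand on one of its two carbons.

Now the changes between the two sides. Two bonds form between the molecules. The new bond C1-C4 joins the carbon with the acetyl group to the methylene end. The new bond N5-C6 joins the nitrogen with the methyl group to the carbon with the two cyano groups. C4-C6 drops to a single bond. C1-N7, drawn as a triple bond in the nitrile imine, is drawn as a double bond in the product, `CC(=O)[C:1]1=[N:7][N:5](C)[C:6](C#N)(C#N)[CH2:4]1`. That product carries no formal charges, and no atom is lost on the way to it. Its ring has five members, and the acetyl group stays on C1, the methyl group on N5 and both cyano groups on C6. C4 stands in the ring as a methylene group between C1 and C6.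

How far a bond has come means the share that it has made of its change in Wiberg bond order between the path's two ends; energies are electronic, at B3LYP-D3(BJ)/def2-SVP, in the gas phase, counted from the complex of the two partners. This step's barrier is 1.5 kcal/mol and its reaction energy -51.4 kcal/mol. The saddle point has C1-C4 at 2.26 Å (bond order 0.25) and N5-C6 at 2.75 Å (bond order 0.08). 14%: so far, on the mean, the two forming bonds have come at the saddle point; over 273 steps of the class, computed alike, the median is 23%, and the middle eight tenths run from 19% to 26%: this step lies under the lower end of that span. Halved at the median of their reaction energies, -56.0 kcal/mol, these steps show a median of 22% at the saddle points of the more downhill half and of 25% in the other half: in this class the bonds have come less far at the saddle points of the more downhill steps; this step is of the less downhill half. Three classes computed alike, in the order of their median reaction energies, each with that median and with the median of how far the bonds have come at its saddle points: this step's own class, 273 steps: -56.0 kcal/mol, 23%; 37 steps of the kind a transfer of two hydrogens from formic acid to an imine, drawn as one step: -17.3 kcal/mol, 50%; 409 steps of the kind a retro-hetero-Diels-Alder loss of carbon dioxide from a 3,6-dihydro-2-pyranone to a diene: -0.4 kcal/mol, 53%. In this step's class the bonds have come within 4 points of the class's median in eight of ten or more of the steps: so much to allow for on a next step of the class; less far the more downhill that next step is. For steps of this kind the more reliable ωB97M-V/def2-TZVP puts the reaction energy about 7 kcal/mol lower than B3LYP-D3(BJ)/def2-SVP does, which would make it about -58 kcal/mol for this step. At ωB97M-V/def2-TZVP the median reaction energy for this step's class would be about -63 kcal/mol in place of -56.0 kcal/mol.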